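In `C/[C:7](=[N:8]\O)[C:9](C)(C)[C:3]#N` the oxime carbon C7 carries a methyl group and is double-bonded to N8, which bears the hydroxyl group. Next to C7 stands the quaternary carbon C9, with two methyl groups and the cyano carbon C3. In the product `C[C:7]([N:8](O)[C:3]#N)=[C:9](C)C` the cyano group sits on nitrogen. Reading one drawing against the other gives the changes in the bonds. N8-C3 forms and C9-C3 breaks, so the cyano group passes from carbon to nitrogen across C7. C9-C7 rises to a double bond, and C7-N8 drops to a single bond. At the saddle point the reacting atoms C3, C9, C7 and N8 form a ring of four atoms.

The saddle point and the minima on both sides of it were optimised at B3LYP-D3(BJ)/def2-SVP in the gas phase; each other level enters as a single point on those structures. How high is the barrier of this cyano shift at the geometry's own level? What do the other levels give for it, and for the energy of the reaction? By how much does each differ from the geometry's own level?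

A convention is needed for what comes next: barriers are counted from the minimum at the reactant end of the path; unless something else is named they are given in electronic energy, in the gas phase, at B3LYP-D3(BJ)/def2-SVP. For the barrier, keeping the structures of the saddle point and of the minima on both sides as B3LYP-D3(BJ)/def2-SVP gave them, the barrier in electronic energy above the minimum at the reactant end of the path in the gas phase is 66.9 kcal/mol at B3LYP-D3(BJ)/def2-SVP, 66.2 kcal/mol at B3LYP/def2-SVP and 73.5 kcal/mol at ωB97M-V/def2-TZVP.

The reaction energies are taken in the same order of levels. The geometry's own level yields a 19.9 kcal/mol reaction energy in electronic energy between the minima at the two ends of the path at B3LYP-D3(BJ)/def2-SVP in the gas phase. With the dispersion term left out, the calculation finds a 19.4 kcal/mol reaction energy in electronic energy between the minima at the two ends of the path at B3LYP/def2-SVP//B3LYP-D3(BJ)/def2-SVP in the gas phase. The third level returns a 25.2 kcal/mol reaction energy in electronic energy between the minima at the two ends of the path at ωB97M-V/def2-TZVP//B3LYP-D3(BJ)/def2-SVP in the gas phase.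

There remain the shifts of the barrier against the geometry's own level. As for the dispersion term, at B3LYP-D3(BJ)/def2-SVP, in electronic energy, the D3(BJ) dispersion term moves the barrier, counted from the minimum at the reactant end of the path, by 0.7 kcal/mol, which counts as about the same. As for the third level, set against B3LYP-D3(BJ)/def2-SVP, ωB97M-V/def2-TZVP//B3LYP-D3(BJ)/def2-SVP raises the barrier, counted from the minimum at the reactant end of the path, by 6.6 kcal/mol, both in electronic energy in the gas phase.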